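`CC/[C:2](C)=[S+:1]/[O-:7].C[C:6]#[C:4]Br`

Let us begin with what stands on the board. C2 carries an ethyl group and a methyl group and is joined by a double bond to S1. S1 bears a formal positive charge and holds O7, which bears a formal negative charge. In the second molecule C6 carries a methyl group, C4 carries a bromine atom, and a triple bond joins the two. There is no hydrogen on C2, C4 or C6.

The reaction as drawn is `CC/[C:2](C)=[S+:1]/[O-:7].C[C:6]#[C:4]Br>>CC[C@@:2]1(C)[S:1][O:7][C:6](C)=[C:4]1Br`. As drawn, from left to right, this step is a 1,3-dipolar cycloaddition of a sulfine (a thiocarbonyl oxide) to an alkyne.

Now we read the right-hand side against the left. Two bonds form, C2-C4 and O7-C6. The product as drawn has a ring of five atoms. Walking round it we meet C2, S1, O7, C6 and C4, and then C2 again. C2-S1 drops to a single bond. C4-C6 is drawn triple on the left and double in the ring, with the bromine atom still on C4 and the methyl group still on C6. The ethyl and methyl groups stay on C2, and the formal charges on S1 and O7 are gone from the drawing.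

That is what the structures tell us. Open are the place of the transition state and its height, and for those we walk along the path from the reactant end. We need two conventions on the board for this walk. Unless something else is named, an energy here is an electronic energy at B3LYP-D3(BJ)/def2-SVP in the gas phase, and a barrier is counted from the complex of the two partners. The bond orders are of Wiberg's kind, in the IAO basis.

How far does C2 stand from C4, and O7 from C6? 3% into the stretch of the path in which the bonds change, the electronic energy at B3LYP-D3(BJ)/def2-SVP in the gas phase stands at 12.9 kcal/mol above the complex of the two partners; C2-C4 is 2.72 Å long (bond order 0.05), O7-C6 is 2.50 Å long (0.07).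

Where does the transition state lie? The transition state lies at 36% of the stretch of the path in which the bonds change. Judged by how far the bond changes have come, the transition state is early.

How high does it stand? The climb comes out as a barrier of 21.1 kcal/mol in electronic energy above the complex of the two partners at B3LYP-D3(BJ)/def2-SVP in the gas phase. Beside it stands a barrier of 27.7 kcal/mol in electronic energy above the complex of the two partners at ωB97M-V/def2-TZVP//B3LYP-D3(BJ)/def2-SVP in the gas phase. The path runs in one stage.

What do C2-C4 and O7-C6 look like on the other side of the transition state? 77% into the stretch of the path in which the bonds change, the electronic energy at B3LYP-D3(BJ)/def2-SVP in the gas phase stands at 10.6 kcal/mol below the complex of the two partners; C2-C4 is 1.82 Å long (bond order 0.83), O7-C6 is 1.69 Å long (0.80). The point at 77% of that stretch is not the path's end: its energy stands 46.9 kcal/mol above the minimum at the product end of the path. The step as a whole shows a -57.5 kcal/mol reaction energy in electronic energy between the minima at the two ends of the path at B3LYP-D3(BJ)/def2-SVP in the gas phase. A basis as small as def2-SVP describes oxidised sulfur poorly. B3LYP-D3(BJ)/def2-SVP puts this step's reaction energy too low: on the same geometries ωB97M-V/def2-TZVP gives -50.5 kcal/mol.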